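`CC[C:6](=[O:5])[C@:1]([O-:3])([OH:2])[CH:9]1CC1`

Start with the anion on the left. C1 carries three things besides its neighbour C6: the negatively charged oxygen O3, the hydroxyl oxygen O2 and a cyclopropyl ring, tied on through the ring carbon C9. C6 is a ketone carbon, doubly bonded to O5 and holding an ethyl group. The ring has three carbons on both sides of the arrow. The step as drawn is `CC[C:6](=[O:5])[C@:1]([O-:3])([OH:2])[CH:9]1CC1>>CC[C@:6]([O-:5])([C:1](=[O:3])[OH:2])[CH:9]1CC1`.

Compare the two sides. The ring has moved: C9 stands on C6 on the right, and C1 no longer holds it. So C9-C6 forms and C1-C9 breaks. Both are carbon-carbon bonds. C6-O5 drops to a single bond, and O5 now bears the negative charge. O3-C1 rises to a double bond, and C1 has become the carbon of a carboxylic acid group that keeps O2 as its hydroxyl. C6 has turned into a carbon with four single bonds: to O5, C1, C9 and the ethyl group.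

The step drawn here, read from left to right, is a 1,2-shift of a carbon group in the hydroxide adduct of an aliphatic 1,2-diketone, the migration step of the benzilic acid rearrangement.

Two conventions come in here. Unless something else is named, an energy here is an electronic energy at B3LYP-D3(BJ)/ma-def2-SVP (with p functions on hydrogen) in a conductor-like polarizable continuum model of water, and a barrier is counted from the minimum at the reactant end of the path; the geometries were optimised in that medium too. The bond orders are of Wiberg's kind, in the IAO basis and the charges are IAO charges.

The atoms to watch are C9 and its two neighbours in the exchange, C1 and C6: 25% into the stretch of the path in which the bonds change, the electronic energy at B3LYP-D3(BJ)/ma-def2-SVP (with p functions on hydrogen) in a conductor-like polarizable continuum model of water stands at 13.6 kcal/mol above the minimum at the reactant end of the path; C9-C6 is 2.25 Å long (bond order 0.12), C1-C9 is 1.80 Å long (0.67).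

Where along this stretch does the transition state lie? The transition state lies at 46% of the stretch of the path in which the bonds change. How far have the bond changes come at that point? Judged by how far the bond changes have come at the transition state, 46% on average (under 40% early, over 60% late), the transition state is central; the per cent of the stretch says where it lies on the way, which is another measure.

How high is that transition state? The calculation finds an 18.9 kcal/mol barrier in electronic energy above the minimum at the reactant end of the path at B3LYP-D3(BJ)/ma-def2-SVP (with p functions on hydrogen) in a conductor-like polarizable continuum model of water. Beside it stands a 21.3 kcal/mol barrier in electronic energy above the minimum at the reactant end of the path at ωB97M-V/def2-TZVP//B3LYP-D3(BJ)/ma-def2-SVP (with p functions on hydrogen) in a conductor-like polarizable continuum model of water.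

Do C1-C9 and C9-C6 change together or one after the other? Along the path C9-C6 lags behind C1-C9. C1-C9 reaches half of its change at 39% of the stretch of the path in which the bonds change, and C9-C6 reaches half of its change at 61% of that stretch.

Which of the two has come further at the transition state? At the transition state, C9-C6 is less advanced than C1-C9. The path runs in one stage.

Back to C9 and the two carbons it moves between: 100% into the stretch of the path in which the bonds change, the electronic energy at B3LYP-D3(BJ)/ma-def2-SVP (with p functions on hydrogen) in a conductor-like polarizable continuum model of water stands at 1.1 kcal/mol above the minimum at the reactant end of the path; C9-C6 is 1.62 Å long (bond order 0.85), C1-C9 is 2.30 Å long (0.05). At 100% of that stretch the path is not yet at its end: the energy there lies 6.1 kcal/mol above the minimum at the product end of the path. The step has a -5.0 kcal/mol reaction energy in electronic energy between the minima at the two ends of the path at B3LYP-D3(BJ)/ma-def2-SVP (with p functions on hydrogen) in a conductor-like polarizable continuum model of water.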